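Let us start with what we have on the board: `O=[C:8]1[CH:2]=[CH:6][C@@:9]1(F)Cc1ccccc1>>O=[C:8]=[CH:2]/[CH:6]=[C:9](/F)Cc1ccccc1`. The ring has four carbons. C8 bears the carbonyl oxygen, C9 bears fluorine and a benzyl group, and C2 and C6 each bear one hydrogen. Across the arrow, C8-C9 breaks, C8-C2 rises to a double bond, C6-C9 rises to a double bond and C2-C6 drops to a single bond.

As drawn, from left to right, this step is an electrocyclic ring opening of a cyclobutenone to a vinylketene.

What should this step cost us, and what should it pay back? The forecaster reasoned that opening so small a ring should release considerable energy. It argued that a ketene would be a poor sink for the carbonyl pi system. It thought that fluorine would sit less favourably on an alkene carbon than on a saturated one. The forecaster judged that these effects would nearly cancel for the unsubstituted parent. It expected the benzyl group and fluorine to add slight conjugative stabilisation to the product alkene, mistakenly in the case of the benzyl group, which is attached through a saturated carbon and can only hyperconjugate. The forecaster concluded that the opening would be mildly uphill.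

For the barrier, the forecaster pictured a concerted opening with fluorine rotating outward. It reasoned that the fluorine lone pairs would donate into the breaking C8-C9 bond and lower the transition state. It expected the benzyl group to rotate inward at small cost. It concluded that this outward turn should bring the barrier down.

Now we need numbers. Unless something else is named, an energy here is an electronic energy at ωB97M-V/def2-TZVP on geometries from B3LYP-D3(BJ)/def2-SVP in the gas phase, and a barrier is counted from the reactant at its lowest located minimum.

The climb comes out as a barrier of 28.8 kcal/mol in electronic energy above the reactant at its lowest located minimum at ωB97M-V/def2-TZVP//B3LYP-D3(BJ)/def2-SVP in the gas phase. The blind forecast of 26.0 kcal/mol for the barrier in electronic energy above the reactant at its lowest located minimum at ωB97M-V/def2-TZVP//B3LYP-D3(BJ)/def2-SVP in the gas phase lies 2.8 kcal/mol under the calculated value.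

Let us move along the kinds of energy, one at a time. Our next entry is a barrier of 27.2 kcal/mol in electronic energy with zero-point energy above the reactant at its lowest located minimum at ωB97M-V/def2-TZVP//B3LYP-D3(BJ)/def2-SVP in the gas phase. Beneath it we write a barrier of 27.2 kcal/mol in enthalpy above the reactant at its lowest located minimum at ωB97M-V/def2-TZVP//B3LYP-D3(BJ)/def2-SVP in the gas phase.

The free energy of activation is the difference in free energy between the saddle point and the starting minimum, the quantity that enters a rate expression. Here we have a barrier of 27.2 kcal/mol in free energy (harmonic, 1 atm) above the reactant at its lowest located minimum at ωB97M-V/def2-TZVP//B3LYP-D3(BJ)/def2-SVP in the gas phase. Treating the low modes anew gives a barrier of 27.1 kcal/mol in free energy (low modes after Grimme, 1 atm) above the reactant at its lowest located minimum at ωB97M-V/def2-TZVP//B3LYP-D3(BJ)/def2-SVP in the gas phase. The other standard state brings a barrier of 27.2 kcal/mol in free energy (harmonic, 1 M) above the reactant at its lowest located minimum at ωB97M-V/def2-TZVP//B3LYP-D3(BJ)/def2-SVP in the gas phase. Both changes at once leave a barrier of 27.1 kcal/mol in free energy (low modes after Grimme, 1 M) above the reactant at its lowest located minimum at ωB97M-V/def2-TZVP//B3LYP-D3(BJ)/def2-SVP in the gas phase.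

Now we keep the structures and change the method. On the geometries optimised at B3LYP-D3(BJ)/def2-SVP, the saddle point's and those of the minima on both sides, the barrier in electronic energy above the reactant at its lowest located minimum in the gas phase comes to 24.8 kcal/mol at B3LYP-D3(BJ)/def2-SVP, 26.2 kcal/mol at B3LYP/6-31G(d), 29.8 kcal/mol at ωB97X-D/6-311+G(d,p), 29.1 kcal/mol at ωB97X-D/def2-TZVP and 28.8 kcal/mol at ωB97M-V/def2-TZVP. In the first pairing, set against B3LYP-D3(BJ)/def2-SVP, B3LYP/6-31G(d)//B3LYP-D3(BJ)/def2-SVP raises the barrier, counted from the reactant at its lowest located minimum, by 1.3 kcal/mol, both in electronic energy in the gas phase. In the second, set against B3LYP-D3(BJ)/def2-SVP, ωB97X-D/6-311+G(d,p)//B3LYP-D3(BJ)/def2-SVP raises the barrier, counted from the reactant at its lowest located minimum, by 5.0 kcal/mol, both in electronic energy in the gas phase. In the third, set against B3LYP-D3(BJ)/def2-SVP, ωB97X-D/def2-TZVP//B3LYP-D3(BJ)/def2-SVP raises the barrier, counted from the reactant at its lowest located minimum, by 4.3 kcal/mol, both in electronic energy in the gas phase.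

Where does the step lead us? The path closes with a reaction energy in electronic energy between the minima at the two ends of the path at ωB97M-V/def2-TZVP//B3LYP-D3(BJ)/def2-SVP in the gas phase that comes to -0.3 kcal/mol. We also note a reaction energy in electronic energy between the minima at the two ends of the path at B3LYP-D3(BJ)/def2-SVP in the gas phase that comes to -5.3 kcal/mol. The board then takes a reaction energy in electronic energy between the separate, relaxed molecules of the two sides at ωB97M-V/def2-TZVP//B3LYP-D3(BJ)/def2-SVP in the gas phase that comes to -1.0 kcal/mol. The blind forecast of 4.0 kcal/mol for the reaction energy in electronic energy between the separate, relaxed molecules of the two sides at ωB97M-V/def2-TZVP//B3LYP-D3(BJ)/def2-SVP in the gas phase lies 5.0 kcal/mol over the calculated value.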